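`CC(C)/[CH:6]=[S+:5]/[O-:3].CC(C)(C)[C:8]#[CH:1]`

Take the two bonds to be made, C6-C1 and O3-C8, and read them off the reaction as drawn: `CC(C)/[CH:6]=[S+:5]/[O-:3].CC(C)(C)[C:8]#[CH:1]>>CC(C)[C@H:6]1[S:5][O:3][C:8](C(C)(C)C)=[CH:1]1`. The step drawn here, read from left to right, is a 1,3-dipolar cycloaddition of a sulfine (a thiocarbonyl oxide) to an alkyne. This sulfine has two forms, and this step starts from the one with the larger group on carbon across from the oxygen; its barrier and reaction energy count from that form alone. What does the sulfine bring? Its C6 carries one hydrogen and an isopropyl group and is double-bonded to S5. S5 bears a formal plus charge and is bonded to O3, which bears a formal minus charge. And the alkyne? You are looking at a terminal one: C1 carries one hydrogen, and C8 carries a tert-butyl group. Where do the new bonds go? The carbon of the sulfine, C6, bonds to the hydrogen-bearing C1, and the oxygen, O3, bonds to C8, the carbon with the tert-butyl group. Which drawn bonds lose order? C6-S5 drops to a single bond, and C1-C8 drops from a triple to a double bond. What do you get? A neutral ring of five atoms: C6, S5, O3, C8 and C1, with both formal charges gone. C6 is now a stereocentre, bearing hydrogen, the isopropyl group, S5 and C1, and the product is drawn with one configuration there. All barriers rest on electronic energies from B3LYP-D3(BJ)/def2-SVP; a barrier is counted from the separated molecules; the structures are the gas-phase ones throughout, and a solvent model is laid on them in single-point calculations. For this step the calculation gives a barrier of 8.5 kcal/mol in the gas phase and of 10.3 kcal/mol in a conductor-like polarizable continuum model of toluene, and the shift is +1.8 kcal/mol. Taking the 695 counted steps of the class together, the median shift of the barrier is +1.7 kcal/mol; eight of ten lie between +0.9 kcal/mol and +2.3 kcal/mol; this step, itself counted, lies within that span. If a further step of this class is in question, to get the barrier in the conductor-like model of toluene, add 1.7 kcal/mol to the one in the gas phase, the margin being 0.8 kcal/mol, the span's greatest distance from the median; the margin takes up the spread of the shift: how near a continuum model comes to a real solvent is another matter. With this step's own numbers the rule reads 8.5 kcal/mol plus 1.7 kcal/mol, or 10.2 kcal/mol, beside 10.3 kcal/mol computed in the conductor-like model of toluene, a distance of 0.1 kcal/mol, inside the margin; without the 1.7 kcal/mol of the rule the gap is 1.8 kcal/mol. Oxidised sulfur needs a larger basis than def2-SVP. This step's gas-phase barrier is better taken from ωB97M-V/def2-TZVP, which on the same geometries gives 19.9 kcal/mol.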